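I start at the reactant end, with two separate molecules and every bond still as drawn. One is `FC(F)(F)[C:2]#[N+:4][O-:3]`. It carries a trifluoromethyl group on C2, a triple bond from C2 to N4, a formal positive charge on N4 and a formal negative charge on O3. The other is `COC[CH:8]=[CH2:7]`. Its double bond runs between C8 and C7. C8 bears the methoxymethyl group. C7 is the plain methylene end.

Now the product, `COC[C@H:8]1[C:2](C(F)(F)F)=[N:4][O:3][CH2:7]1`. I read the ring atom by atom: C8, C2, N4, O3, C7, and back to C8. That is a ring of five atoms as drawn. Two bonds are new. C2-C8 forms. O3-C7 forms. I check the rest against the drawing. C2-N4 drops to a double bond. C8-C7 drops to a single bond. The trifluoromethyl group stays on C2, and the methoxymethyl group stays on C8, so the two substituted carbons end up as neighbours in the ring.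

I fix my questions. Where do the atoms of the two new bonds stand near the start of the stretch in which the bonds change? Where on that stretch does the transition state lie? How high is the barrier? Does the path run in one stage or in several? And what do the two new bonds look like near the product end?

I need conventions for the walk. For everything that has to do with bonding, bond orders are Wiberg bond orders in the IAO basis and charges are IAO charges. For the energies, barriers are counted from the complex of the two partners; unless something else is named they are given in electronic energy, in the gas phase, at B3LYP-D3(BJ)/def2-SVP.

I look at the two contacts between the partners, carbon to carbon and oxygen to carbon. In the calculation, at 3% of the stretch of the path in which the bonds change the electronic energy at B3LYP-D3(BJ)/def2-SVP in the gas phase is 8.3 kcal/mol above the complex of the two partners, with C2-C8 at 2.57 Å (bond order 0.06), O3-C7 at 2.64 Å (0.05).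

Next I want the top of the profile, and I keep my eyes on the same two distances. On the computed path, the transition state lies at 34% of the stretch of the path in which the bonds change. The reacting atoms form a ring of five atoms there. I take the point itself: at 34% of the stretch of the path in which the bonds change the electronic energy at B3LYP-D3(BJ)/def2-SVP in the gas phase is 13.8 kcal/mol above the complex of the two partners, with C2-C8 at 2.22 Å (bond order 0.29), O3-C7 at 2.34 Å (0.23). As a verdict on its position, judged by how far the bond changes have come, the transition state is early.

The height is the next thing to pin down. The path's own level yields a 13.8 kcal/mol barrier in electronic energy above the complex of the two partners at B3LYP-D3(BJ)/def2-SVP in the gas phase. A single-point energy on the same geometry gives a 16.2 kcal/mol barrier in electronic energy above the complex of the two partners at ωB97M-V/def2-TZVP//B3LYP-D3(BJ)/def2-SVP in the gas phase.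

What about the two new bonds on the way over? I take each by its own marker. For the carbon-carbon bond, C2-C8 is half changed at 48% of the stretch of the path in which the bonds change. For the oxygen-carbon bond, O3-C7 is half changed at 55% of that stretch.

Is there any stop between the saddle point and the ring? As to the shape of the profile, the path has a single stage.

I move on to the product end. What is left to look at is the closed ring, with its two new bonds. The computed path ends my walk here: at 96% of the stretch of the path in which the bonds change the electronic energy at B3LYP-D3(BJ)/def2-SVP in the gas phase is 29.4 kcal/mol below the complex of the two partners, with C2-C8 at 1.60 Å (bond order 0.94), O3-C7 at 1.64 Å (0.84).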